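Exam question: for the step `C[C:10]1=[C:9](c2ccc(Br)cc2)[CH2:4][CH:11]=[CH:2][CH2:8]1>>C[c:10]1[c:9](-c2ccc(Br)cc2)[cH:4][cH:11][cH:2][cH:8]1.[H][H]`, what does "the barrier" mean, and which values can it take?

One bond has to be made, H4-H8, and two have to be broken, H4-C4 and C8-H8. The central ring of the diene has six members. C4 and C8 are its two methylene carbons, and each gives up one hydrogen; C9 carries the bromophenyl group and C10 the methyl group. As drawn, from left to right, this step is a loss of dihydrogen from a cyclohexa-1,4-diene to an arene.

How high is the saddle point that separates the diene from the arene and dihydrogen? Does that height stay put from one kind of energy to the next, from one level of theory to the next, and from one medium to the next?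

The level is ωB97M-V/def2-TZVP//B3LYP-D3(BJ)/def2-SVP in the gas phase and the energies are given in electronic energy, unless something else is named; a barrier is counted from the reactant at its lowest located minimum. The saddle point of this step carries a barrier of 49.2 kcal/mol in electronic energy above the reactant at its lowest located minimum at ωB97M-V/def2-TZVP//B3LYP-D3(BJ)/def2-SVP in the gas phase.

The other kinds of energy come next, one at a time. Zero-point energy is the vibrational energy that a molecule retains even in its lowest vibrational state. With that term in place, the step shows a barrier of 44.9 kcal/mol in electronic energy with zero-point energy above the reactant at its lowest located minimum at ωB97M-V/def2-TZVP//B3LYP-D3(BJ)/def2-SVP in the gas phase.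

Enthalpy is the next kind, and here the step has a barrier of 44.3 kcal/mol in enthalpy above the reactant at its lowest located minimum at ωB97M-V/def2-TZVP//B3LYP-D3(BJ)/def2-SVP in the gas phase.

Free energy comes next, and the harmonic treatment gives a barrier of 45.7 kcal/mol in free energy (harmonic, 1 atm) above the reactant at its lowest located minimum at ωB97M-V/def2-TZVP//B3LYP-D3(BJ)/def2-SVP in the gas phase.

What happens when the low modes are treated apart? With the other standard state as well, the step has a barrier of 45.4 kcal/mol in free energy (low modes after Grimme, 1 M) above the reactant at its lowest located minimum at ωB97M-V/def2-TZVP//B3LYP-D3(BJ)/def2-SVP in the gas phase.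

The geometries now stay as they are and the level changes. What does each level give? The barrier in electronic energy above the reactant at its lowest located minimum in the gas phase, always with the saddle point and the minima on both sides as optimised at B3LYP-D3(BJ)/def2-SVP, comes to 45.2 kcal/mol at B3LYP-D3(BJ)/def2-SVP, 50.1 kcal/mol at B3LYP/6-31G(d), 45.7 kcal/mol at B3LYP-D3(BJ)/def2-TZVP, 45.2 kcal/mol at PBE0-D3(BJ)/def2-TZVP and 49.2 kcal/mol at ωB97M-V/def2-TZVP.

What remains is the step in a continuum solvent, and two cases stand here. Going from the gas phase to the SMD (solvation model based on density) continuum model of acetonitrile at B3LYP-D3(BJ)/def2-SVP, in electronic energy, moves the barrier, counted from the reactant at its lowest located minimum, by 0.2 kcal/mol, which counts as about the same, and going from the gas phase to the SMD (solvation model based on density) continuum model of toluene at B3LYP-D3(BJ)/def2-SVP, in electronic energy, moves the barrier, counted from the reactant at its lowest located minimum, by 0.1 kcal/mol, which counts as about the same.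

Where does the step lead? This path has a reaction energy in electronic energy between the minima at the two ends of the path at B3LYP-D3(BJ)/def2-SVP in the gas phase that comes to -2.5 kcal/mol. The step has a reaction energy in electronic energy between the minima at the two ends of the path at ωB97M-V/def2-TZVP//B3LYP-D3(BJ)/def2-SVP in the gas phase that comes to 0.3 kcal/mol.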